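Start with the drawing: `[C@@H]1(CCCC[C@@H]1[N:6](C)C)OC/C=C/c1ccccc1.C(=C)[CH2:2][Br:7]>>C1C[C@H]([N+:6]([CH2:2]C=C)(C)C)[C@H](CC1)OC/C=C/c1ccccc1.[Br-:7]`. N6 carries two methyl groups and one ring carbon. That ring has six carbons, and the next ring carbon bears an ether oxygen with a three-carbon chain ending in a phenyl group. C2 is a methylene with a vinyl group on one side and Br7 on the other. Between the two sides of the drawing, N6-C2 forms and C2-Br7 breaks. In the product N6 bears four carbons and a positive charge, and Br7 stands alone as bromide.

As drawn, the step is a displacement of halide from an alkyl halide by a tertiary amine.

How high is the barrier for this step? And is that height one number, or does it change with the kind of energy quoted and with the zero chosen for the count?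

For what comes next, the zero is the separated molecules, in gas-phase electronic energy, except where stated. The origin of coordinates and energies is the neural network potential OrbMol v2.

On this basic footing this step has a barrier of 15.7 kcal/mol in electronic energy above the isolated molecules. The path started from one starting conformer.

A working chemist also wants the thermal terms, and what do they do to that figure? The treatment of low modes after Grimme gives each vibration an entropy between that of a harmonic oscillator and that of a free rotor, with softer vibrations lying closer to the rotor, while zero-point energy and enthalpy stay harmonic. On that treatment this step has a barrier of 32.1 kcal/mol in free energy (Grimme's treatment of low modes, at 298 K and 1 atm) above the separate molecules. The barrier from the separated molecules grows by 16.4 kcal/mol when free energy replaces electronic energy.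

Now the zero. The substrate and the allyl bromide can also be taken as one pair, held together before any bond changes. What does the same saddle point look like from there? The calculation places it at a barrier of 23.9 kcal/mol in electronic energy above the complex of the two partners. The electronic barrier is 8.2 kcal/mol higher from the complex of the two partners than from the isolated molecules. In free energy the figure for the same saddle point is a barrier of 26.4 kcal/mol in free energy above the complex of both partners. The potential mimics ωB97M-V in def2-TZVPD.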